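`CC(=O)c1c[c:8]([N:4]=[N+:9]=[N-:7])[n:3]cn1`

Start with what the drawing gives you. On C8 of a six-membered ring with two nitrogens sits an azide chain, bound through N4 and ending in N7, with N9 between them. Right next to C8 stands the ring nitrogen N3, and an acetyl group sits on the ring carbon across from N3. Here is the step: `CC(=O)c1c[c:8]([N:4]=[N+:9]=[N-:7])[n:3]cn1>>CC(=O)c1c[c:8]2[n:4][n:9][n:7][n:3]2cn1`.

As drawn, from left to right, this step is an azide-tetrazole ring closure.

What has to happen? The bond N3-N7 forms. The product carries a five-membered ring fused to the six-membered one.

What would you predict from the structures alone? The forecaster reasoned that the barrier should depend mainly on the cost of bending the azide and on how nucleophilic N3 is. It reasoned that the electron-poor ring and the acetyl group should make the lone pair on N3 less available. The forecaster expected this to push the barrier upward. It also expected the closeness of the two atoms to hold that push in check.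

For the balance of the two sides, the new sigma bond and the stabilised five-membered ring were expected to roughly cancel against the intact azide unit and the undisturbed six-membered ring. The forecaster argued that an electron-poor ring should tolerate formal positive character on N3 poorly. It concluded that the closure should be very slightly uphill.

How high is the climb? Settle the convention before any number.

Barriers are counted from the reactant at its lowest located minimum; unless something else is named they are given in electronic energy, in the gas phase, at ωB97M-V/def2-TZVP//B3LYP-D3(BJ)/def2-SVP.

The calculation finds a 21.3 kcal/mol barrier in electronic energy above the reactant at its lowest located minimum at ωB97M-V/def2-TZVP//B3LYP-D3(BJ)/def2-SVP in the gas phase. The blind forecast of 21.0 kcal/mol for the barrier in electronic energy above the reactant at its lowest located minimum at ωB97M-V/def2-TZVP//B3LYP-D3(BJ)/def2-SVP in the gas phase came out 0.3 kcal/mol too low, which counts as a hit.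

Is that the only number you could quote for this saddle point? Bring in vibrations, and the calculation has a 20.7 kcal/mol barrier in electronic energy with zero-point energy above the reactant at its lowest located minimum at ωB97M-V/def2-TZVP//B3LYP-D3(BJ)/def2-SVP in the gas phase.

The enthalpy of activation is the heat content of the saddle point minus that of the reactant, with vibrational and thermal terms included. For this step you meet a 20.1 kcal/mol barrier in enthalpy above the reactant at its lowest located minimum at ωB97M-V/def2-TZVP//B3LYP-D3(BJ)/def2-SVP in the gas phase.

Turn to free energy, and the step shows a 21.6 kcal/mol barrier in free energy (harmonic, 1 atm) above the reactant at its lowest located minimum at ωB97M-V/def2-TZVP//B3LYP-D3(BJ)/def2-SVP in the gas phase.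

What about the standard state? The harmonic treatment has a 21.6 kcal/mol barrier in free energy (harmonic, 1 M) above the reactant at its lowest located minimum at ωB97M-V/def2-TZVP//B3LYP-D3(BJ)/def2-SVP in the gas phase.

Now keep the geometries and swap the method. On the geometries optimised at B3LYP-D3(BJ)/def2-SVP, the saddle point's and those of the minima on both sides, the barrier in electronic energy above the reactant at its lowest located minimum in the gas phase comes to 21.7 kcal/mol at B3LYP-D3(BJ)/def2-SVP, 23.8 kcal/mol at M06-2X/6-311+G(d,p), 22.3 kcal/mol at ωB97X-D/6-311+G(d,p), 23.1 kcal/mol at ωB97X-D/def2-TZVP and 21.3 kcal/mol at ωB97M-V/def2-TZVP.

How does one of these compare with the level that made the geometries? Set against B3LYP-D3(BJ)/def2-SVP, M06-2X/6-311+G(d,p)//B3LYP-D3(BJ)/def2-SVP raises the barrier, counted from the reactant at its lowest located minimum, by 2.1 kcal/mol, both in electronic energy in the gas phase.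

Last, what does a surrounding continuum do to the barrier? Going from the gas phase to the SMD (solvation model based on density) continuum model of acetonitrile at B3LYP-D3(BJ)/def2-SVP, in electronic energy, lowers the barrier, counted from the reactant at its lowest located minimum, by 2.0 kcal/mol.

Where does the step lead?

The step has a reaction energy in electronic energy between the minima at the two ends of the path at ωB97M-V/def2-TZVP//B3LYP-D3(BJ)/def2-SVP in the gas phase that comes to -0.5 kcal/mol.

The blind forecast of 1.0 kcal/mol for the reaction energy in electronic energy between the separate, relaxed molecules of the two sides at ωB97M-V/def2-TZVP//B3LYP-D3(BJ)/def2-SVP in the gas phase came out 1.5 kcal/mol too high, which counts as a hit.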